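A: How high is the barrier of this step, and how far does that number differ from one level of theory to another?

B: Begin with the ring of atoms in which the bonds change, and with the reaction as drawn: `o1[cH:7][cH:1][cH:5][cH:3]1.CNC(=O)[CH:6]=[CH2:4]>>CNC(=O)[C@H:6]1[C@@H:3]2O[C@@H:7]([CH:1]=[CH:5]2)[CH2:4]1`. At the saddle point the reacting atoms form a ring of six: C7, C1, C5, C3, C6 and C4. This transition state is endo, and in it the amide carbonyl group is s-cis to the reacting C4-C6 double bond. The step drawn here, read from left to right, is a Diels-Alder reaction.

Read the structures atom by atom. In the five-membered ring, C7 and C3 are the two carbons bonded to oxygen. In the amide, C4 is the methylene end and C6 carries the methylcarbamoyl group. Two bonds form, C7-C4 and C3-C6, and the product has an oxygen bridge between C3 and C7. C1-C5 rises to a double bond. C4-C6 drops to a single bond, and so do C7-C1 and C5-C3.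

Two questions are open. How high is the barrier, and what reaction energy belongs to the step? The structures of the saddle point and of the minima on both sides were optimised at B3LYP-D3(BJ)/def2-SVP, and each further level is a single point on those structures. Here the level is B3LYP-D3(BJ)/def2-SVP in the gas phase, energies are told in electronic energy and a barrier is measured from the separated molecules, save where something else is named. For the climb, the calculation gives a barrier of 15.3 kcal/mol at B3LYP-D3(BJ)/def2-SVP in the gas phase, in electronic energy, above the separated molecules. The step as a whole comes out with a reaction energy of -9.3 kcal/mol at B3LYP-D3(BJ)/def2-SVP in the gas phase, in electronic energy, between the separate, relaxed molecules of the two sides.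

What becomes of these numbers at B3LYP/def2-SVP? This single point returns a barrier of 23.4 kcal/mol at B3LYP/def2-SVP//B3LYP-D3(BJ)/def2-SVP in the gas phase, in electronic energy, above the separated molecules. For the whole step it yields a reaction energy of -1.5 kcal/mol at B3LYP/def2-SVP//B3LYP-D3(BJ)/def2-SVP in the gas phase, in electronic energy, between the separate, relaxed molecules of the two sides. With B3LYP-D3(BJ)/def2-SVP as the reference, B3LYP/def2-SVP//B3LYP-D3(BJ)/def2-SVP gives a barrier, counted from the separated molecules, that is 8.1 kcal/mol higher, in electronic energy in the gas phase.

Now change the basis set: what stands at B3LYP/6-31G(d)? Here the saddle point lies at a barrier of 22.5 kcal/mol at B3LYP/6-31G(d)//B3LYP-D3(BJ)/def2-SVP in the gas phase, in electronic energy, above the separated molecules. The two sides are separated by a reaction energy of -3.8 kcal/mol at B3LYP/6-31G(d)//B3LYP-D3(BJ)/def2-SVP in the gas phase, in electronic energy, between the separate, relaxed molecules of the two sides. With B3LYP-D3(BJ)/def2-SVP as the reference, B3LYP/6-31G(d)//B3LYP-D3(BJ)/def2-SVP gives a barrier, counted from the separated molecules, that is 7.2 kcal/mol higher, in electronic energy in the gas phase.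

The next single point has a barrier of 19.0 kcal/mol at B3LYP-D3(BJ)/def2-TZVP//B3LYP-D3(BJ)/def2-SVP in the gas phase, in electronic energy, above the separated molecules. Its figure for the step is a reaction energy of -4.6 kcal/mol at B3LYP-D3(BJ)/def2-TZVP//B3LYP-D3(BJ)/def2-SVP in the gas phase, in electronic energy, between the separate, relaxed molecules of the two sides. With B3LYP-D3(BJ)/def2-SVP as the reference, B3LYP-D3(BJ)/def2-TZVP//B3LYP-D3(BJ)/def2-SVP gives a barrier, counted from the separated molecules, that is 3.7 kcal/mol higher, in electronic energy in the gas phase.

Last, the saddle point is assigned a barrier of 18.8 kcal/mol at ωB97M-V/def2-TZVP//B3LYP-D3(BJ)/def2-SVP in the gas phase, in electronic energy, above the separated molecules. The step itself receives a reaction energy of -13.5 kcal/mol at ωB97M-V/def2-TZVP//B3LYP-D3(BJ)/def2-SVP in the gas phase, in electronic energy, between the separate, relaxed molecules of the two sides. With B3LYP-D3(BJ)/def2-SVP as the reference, ωB97M-V/def2-TZVP//B3LYP-D3(BJ)/def2-SVP gives a barrier, counted from the separated molecules, that is 3.5 kcal/mol higher, in electronic energy in the gas phase.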